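The reactant `CS[C:9](=[S:1])[O:8][CH2:4][CH2:6]C=O` is built around O8, which links the methylene carbon C4 to C9. C9 carries the thiocarbonyl sulfur S1 and a methylthio group. Next to C4 stands C6, which bears H6 and an aldehyde group. The step as drawn is `CS[C:9](=[S:1])[O:8][CH2:4][CH2:6]C=O>>CS[C:9]([SH:1])=[O:8].O=C[CH:6]=[CH2:4]`. Its right-hand side holds two molecules, `CSC(=O)S` and `C=CC=O`.

The step drawn here, read from left to right, is a Chugaev elimination.

Read from the drawing, H6-S1 forms, while H6-C6 and C4-O8 break. C6-C4 rises to a double bond, O8-C9 rises to a double bond, and C9-S1 drops to a single bond. The reacting atoms H6, S1, C9, O8, C4 and C6 form a ring of six atoms at the transition state.

The forecaster reasoned that the aldehyde group on C6 would acidify H6 and conjugate the forming double bond. It reasoned that O8 would be a poor leaving group until the hydrogen transfer had built charge in the ring. The forecaster expected H6-C6 to break before C4-O8. One would expect a path in one stage through a single transition state. That transition state should be central. The forecaster judged that the aldehyde would bring the barrier somewhat below that of unactivated substrates.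

Now the path. Unless something else is named, an energy here is an electronic energy at B3LYP-D3(BJ)/def2-SVP in the gas phase, and a barrier is counted from the minimum at the reactant end of the path. The bond orders are of Wiberg's kind, in the IAO basis and the charges are IAO charges.

Around H6 and O8, the calculation finds that at 2% of the stretch of the path in which the bonds change the electronic energy at B3LYP-D3(BJ)/def2-SVP in the gas phase is 14.5 kcal/mol above the minimum at the reactant end of the path, with H6-S1 at 2.17 Å (bond order 0.07), H6-C6 at 1.11 Å (0.85), C4-O8 at 1.48 Å (0.88).

Where does the transition state lie? The transition state comes at 49% of the stretch of the path in which the bonds change. The blind forecast that the transition state would be central holds: judged by how far the bond changes have come at the transition state, 51% on average (under 40% early, over 60% late), the transition state is central; the per cent of the stretch says where it lies on the way, which is another measure.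

How high is this saddle point? The calculation assigns it a 40.5 kcal/mol barrier in electronic energy above the minimum at the reactant end of the path at ωB97M-V/def2-TZVP//B3LYP-D3(BJ)/def2-SVP in the gas phase, beside a 35.1 kcal/mol barrier in electronic energy above the minimum at the reactant end of the path at B3LYP-D3(BJ)/def2-SVP in the gas phase. The blind forecast of 31.0 kcal/mol for the barrier in electronic energy above the minimum at the reactant end of the path at B3LYP-D3(BJ)/def2-SVP in the gas phase was 4.1 kcal/mol too low.

How do the three drawn bonds stand relative to one another? H6-C6 is half changed at 48% of the stretch of the path in which the bonds change, C4-O8 is half changed at 48% of that stretch, and H6-S1 is half changed at 50% of that stretch. C4-O8 and H6-C6 are about equally far along at the transition state, and at the transition state, H6-C6 and H6-S1 are about equally far along. The blind forecast that H6-C6 would change before C4-O8 along the path stays open: the calculation does not settle it.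

As to the profile as a whole, the forecast that the path would run in one stage holds: the path has a single stage.

Turning to H6 and O8 once more, the computed path has reached the point where at 99% of the stretch of the path in which the bonds change the electronic energy at B3LYP-D3(BJ)/def2-SVP in the gas phase is 17.2 kcal/mol above the minimum at the reactant end of the path, with H6-S1 at 1.35 Å (bond order 0.93), H6-C6 at 2.07 Å (0.04), C4-O8 at 2.30 Å (0.07).

The point at 99% of that stretch is not the path's end: its energy stands 10.5 kcal/mol above the minimum at the product end of the path. The calculation has a reaction energy in electronic energy between the minima at the two ends of the path at B3LYP-D3(BJ)/def2-SVP in the gas phase that comes to 6.7 kcal/mol.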